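How close can someone come to the barrier and the transition state of this step by looking only at the structures?

Let us take it slowly, and begin with a forecaster who tried. The forecaster could see the structures, the bonds that change and what was asked, and it could see no number from the calculation. Here is the step as drawn: `C[C:7](=O)[C@:3]1(C)[CH:5]=[CH:6][C:2](CC#N)=[CH:9]1>>C[C:7](=O)[C@@H:9]1[C:3](C)=[CH:5][CH:6]=[C:2]1CC#N`. The step drawn here, read from left to right, is a [1,5]-sigmatropic shift of an acyl group around a cyclopentadiene ring.

Read the drawing with me. The reactant holds a five-membered carbon ring. One ring carbon, C3, bears a methyl group and the acetyl group, whose carbonyl carbon is C7. Its ring neighbour C9 bears a hydrogen, and C2, next along, bears the cyanomethyl group. C7-C3 breaks and C7-C9 forms, so the acetyl group moves from C3 to C9. Around the ring, C3-C5 rises to a double bond, C2-C6 rises to a double bond, C9-C2 drops to a single bond and C6-C5 drops to a single bond.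

What would someone make of that drawing? The forecaster reasoned that an acyl group should migrate far more readily than a methyl group. It argued that the carbonyl carbon could accept electron density from the ring into a low-lying empty orbital. The forecaster judged that the cyanomethyl group on C2 would perturb the barrier little. The forecaster inferred a figure for the barrier from these points.

It also expected the product to lie below the reactant. The forecaster reasoned that the crowded quaternary carbon C3 would be relieved and that the new diene would be more substituted. The forecaster argued that this would shift the transition state toward the reactant side. It expected C7-C3 to be a bit shorter than C7-C9 there, and it expected both to be long. The forecaster guessed a length for each bond from this. The forecaster concluded that the transition state would be early.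

Now we can open the calculation, one question at a time. What kind of point is the transition state? The optimised structure has a single imaginary frequency of 486i cm-1. The path runs in one stage.

Take the breaking bond next. We begin from C7-C3 at 1.57 Å at the reactant end of the path. The structure on the saddle then has C7-C3 at 1.95 Å at the transition state. The forecast of 2.10 Å for C7-C3 came out 0.15 Å too long, which counts as a hit.

Now the forming bond, read from the other end of the path. Here we begin from C7-C9 at 1.55 Å at the product end of the path. Coming back to the saddle, we find C7-C9 at 1.95 Å at the transition state. The forecast of 2.22 Å for C7-C9 came out 0.27 Å too long. Set next to each other, C7-C9 at the transition state, 1.95 Å, and C7-C3, 1.95 Å, are about the same.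

Lengths are one measure, and bond orders are another. By bond order is meant the Wiberg bond order in the IAO basis, by charge the IAO charge, at B3LYP-D3(BJ)/def2-SVP. The calculation has a bond order of 0.39 for C7-C9 at the transition state and a bond order of 0.41 for C7-C3. What do the ring bonds look like at that point? The structure has a bond order of 1.30 for C3-C5 and a bond order of 1.38 for C2-C6. Beside them stand a bond order of 1.34 for C9-C2 and a bond order of 1.46 for C6-C5.

How far have the two main bonds come, then? C7-C9 has made 41% of its change in bond order, and C7-C3 has made 56% of its change in bond order. On average the two forming and breaking bonds stand at 48% of their change in bond order. The structure also has a synchronicity of 0.84 at the transition state. The blind forecast that the transition state would be early does not hold: the saddle point is central.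

That leaves the height of the climb, the last thing to look at. What follows is electronic energy at ωB97M-V/def2-TZVP on geometries from B3LYP-D3(BJ)/def2-SVP in the gas phase wherever nothing else is named, with each barrier counted from the minimum at the reactant end of the path. The calculation gives a 21.2 kcal/mol barrier in electronic energy above the minimum at the reactant end of the path at ωB97M-V/def2-TZVP//B3LYP-D3(BJ)/def2-SVP in the gas phase. The blind forecast of 21.0 kcal/mol for the barrier in electronic energy above the minimum at the reactant end of the path at ωB97M-V/def2-TZVP//B3LYP-D3(BJ)/def2-SVP in the gas phase came out 0.2 kcal/mol too low, which counts as a hit.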